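`CS[c:7]1o[cH:4][cH:2][cH:9]1.NC(=O)[CH:5]=[CH2:3]`

Five furans that differ in one group each add across the ring to acrylamide: which computed quantity changes from member to member along with the barrier?

The one position that varies is C7, a ring carbon next to the ring oxygen, and five groups are tried on it: methylthio, methoxy, chloro, ethyl and acetamido. The five furans are drawn as `CS[c:7]1[cH:9][cH:2][cH:4]o1`, `CO[c:7]1[cH:9][cH:2][cH:4]o1`, `Cl[c:7]1[cH:9][cH:2][cH:4]o1`, `CC[c:7]1[cH:9][cH:2][cH:4]o1` and `CC(=O)N[c:7]1[cH:9][cH:2][cH:4]o1`. The ring of each holds five atoms: C7, C9, C2, C4 and the ring oxygen. The other reactant is the same throughout, `[CH2:3]=[CH:5]C(N)=O`. Its C5 carries the amide group and one hydrogen, and its C3 is a methylene end with two hydrogens.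

All members share one reaction, written out here for the methylthio member: `CS[c:7]1o[cH:4][cH:2][cH:9]1.NC(=O)[CH:5]=[CH2:3]>>CS[C@@:7]12O[C@@H:4]([CH:2]=[CH:9]1)[CH2:3][C@@H:5]2C(N)=O`. Two bonds form, C7-C5 and C4-C3, and neither of them ends on C9 or C2. Within the furan ring, C7-C9 drops to a single bond, C2-C4 drops to a single bond, and C9-C2 rises to a double bond. In the other reactant, C5-C3 drops to a single bond. The reacting atoms C7, C9, C2, C4, C3 and C5 form a ring of six atoms at the transition state. The drawn product has a ring of six carbon atoms, with the ring oxygen as a bridge between C7 and C4. C7 now has four single bonds, to the ring oxygen, C9, C5 and the varied group. The pairing of atoms is the same in every member, C7 with C5 and C4 with C3, and the varied group ends up on the ring carbon next to the one that carries the amide group.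

The members differ in what stands on C7 and in nothing else. The varied group sits directly on one of the two furan carbons that take up a new bond. C4, the other carbon next to the ring oxygen, carries a hydrogen in every member. The atom that joins the group to C7 sorts the members. Three of them use an atom other than carbon that carries another group: oxygen in the methoxy member, sulfur in the methylthio member, nitrogen in the acetamido member. The methoxy and methylthio groups both end in a methyl group on that atom, and the nitrogen of the acetamido group carries a hydrogen and an acetyl carbonyl. The chloro member has one chlorine atom on C7 and nothing beyond it. The ethyl member joins C7 through carbon, a methylene that carries a methyl group.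

How high is the barrier for each group on C7, and what moves with it? What follows is electronic energy at ωB97M-V/def2-TZVP on geometries from B3LYP-D3(BJ)/def2-SVP in the gas phase wherever nothing else is named, with each barrier counted from the separated molecules. Each member's transition state is the exo one; the endo paths are not compared here. For the first pair, the methylthio and methoxy members, the calculation finds that the barrier in electronic energy above the separated molecules at ωB97M-V/def2-TZVP//B3LYP-D3(BJ)/def2-SVP in the gas phase for the methylthio member, 18.4 kcal/mol, is higher than that for the methoxy member, 15.8 kcal/mol. In the second pair, chloro and ethyl, the barrier in electronic energy above the separated molecules at ωB97M-V/def2-TZVP//B3LYP-D3(BJ)/def2-SVP in the gas phase for the ethyl member, 18.0 kcal/mol, is lower than that for the chloro member, 19.4 kcal/mol. The computed result for the acetamido member completes the set: the lowest barrier in electronic energy above the separated molecules at ωB97M-V/def2-TZVP//B3LYP-D3(BJ)/def2-SVP in the gas phase in the series is 12.3 kcal/mol, for the acetamido member. The five values cover a range of 7.1 kcal/mol between the lowest and the highest value of the barrier in electronic energy above the separated molecules at ωB97M-V/def2-TZVP//B3LYP-D3(BJ)/def2-SVP in the gas phase in the series.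

The first quantity to set beside these barriers is the energy of the whole reaction, product against the two reactants. For the five additions, in rising order of the reaction energy in electronic energy between the separate, relaxed molecules of the two sides at ωB97M-V/def2-TZVP//B3LYP-D3(BJ)/def2-SVP in the gas phase: the acetamido member, -19.7 kcal/mol, and the methoxy member, -19.4 kcal/mol, and the chloro member, -18.8 kcal/mol, about the same; the ethyl member, -16.9 kcal/mol, and the methylthio member, -16.5 kcal/mol, about the same. Does the reaction energy go along with the barrier here?

Among the five members, in four of the five pairs that differ in both, the lower barrier in electronic energy above the separated molecules at ωB97M-V/def2-TZVP//B3LYP-D3(BJ)/def2-SVP in the gas phase goes with the lower reaction energy between the separate, relaxed molecules of the two sides, in the other one with the higher; in three further pairs the barrier differs though the reaction energy does not.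

The next quantity concerns the two forming bonds, and bond orders are Wiberg bond orders in the IAO basis, at B3LYP-D3(BJ)/def2-SVP. Which of the two has come further at the transition state of each member? C7-C5 is the new bond at the carbon with the varied group, and C4-C3 the new bond at the carbon with the hydrogen. C7-C5 has made 24% of its change in bond order at the transition state of the methylthio member, and C4-C3 has made 60% of its change in bond order. Turning to the methoxy member, C7-C5 has made 19% of its change in bond order at the transition state of the methoxy member, while C4-C3 has made 60% of its change in bond order. The chloro member comes next: C7-C5 has made 34% of its change in bond order at the transition state of the chloro member, and C4-C3 has made 53% of its change in bond order. With the ethyl group on C7, C7-C5 has made 31% of its change in bond order at the transition state of the ethyl member, while C4-C3 has made 57% of its change in bond order. For the acetamido member, C7-C5 has made 18% of its change in bond order at the transition state of the acetamido member, and C4-C3 has made 62% of its change in bond order.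

Where does each transition state stand on the path as a whole? The transition state of the methoxy member is early, and the transition state of the acetamido member is early. In the calculation, the transition state of the methylthio member is central, the transition state of the chloro member is central, and the transition state of the ethyl member is central.

How evenly do the two bonds change in each member? In rising order of the synchronicity at the transition state: the acetamido member, 0.46, and the methoxy member, 0.49, about the same; the methylthio member, 0.57; the ethyl member, 0.70; the chloro member, 0.78.

Does the share of its change that C7-C5 has made go along with the barrier here?

Among the five members, in every pair that differs in both, the lower barrier in electronic energy above the separated molecules at ωB97M-V/def2-TZVP//B3LYP-D3(BJ)/def2-SVP in the gas phase goes with the smaller share of its change in bond order that C7-C5 has made at the transition state; in three further pairs the barrier differs though that share does not.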